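At the reactant end of the path, with every bond still as drawn, the step reads `COC(=O)[C:2]1=[CH:10][C@@H:3]2[C:9](=O)[O:1][C@H:4]1[CH:11]=[C:5]2c1ncco1>>COC(=O)[c:2]1[cH:10][cH:3][c:5](-c2ncco2)[cH:11][cH:4]1.O=[C:9]=[O:1]`. As drawn, from left to right, this step is a retro-Diels-Alder loss of carbon dioxide from the bicyclic adduct of a 2-pyrone and an alkyne. The reactant `COC(=O)[C:2]1=[CH:10][C@@H:3]2[C:9](=O)[O:1][C@H:4]1[CH:11]=[C:5]2c1ncco1` is a bicycle with two bridgehead carbons, C3 and C4, each of which carries one hydrogen. Three bridges link these two atoms. The first runs through C10 and C2, which are joined by a double bond. The second runs through C11 and C5, which are likewise joined by a double bond. The third is a two-atom lactone bridge: its carbonyl carbon C9 is attached to C3, and its ring oxygen O1 is attached to C4. The two carbon bridges and the bridgeheads make up a six-membered carbocycle, running C2, C10, C3, C5, C11, C4 and back to C2.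

Two substituents sit on this carbocycle, at opposite corners. C2 bears the methyl ester group and is bonded directly to C4, the bridgehead that holds O1. C5 bears an oxazole ring, attached through the ring carbon between its nitrogen and its oxygen, and is bonded directly to C3, the bridgehead that holds C9. C10 and C11 each carry one hydrogen.

Two bonds break in this step, C3-C9 and C4-O1, and both belong to the lactone bridge. No bond forms between atoms that were unbonded in the reactant. The bridge leaves as `O=[C:9]=[O:1]`, in which O1-C9 rises to a double bond and C9 keeps its carbonyl oxygen. The carbocycle remains with its six carbons as the benzene ring of `COC(=O)[c:2]1[cH:10][cH:3][c:5](-c2ncco2)[cH:11][cH:4]1`. C10-C2 and C5-C11, drawn as double bonds in the reactant, become bonds of that ring. C3-C10, C3-C5, C2-C4 and C4-C11, drawn as single bonds in the reactant, become ring bonds of the same kind. The ester group and the oxazole ring stay attached to C2 and C5 on both sides of the arrow, and they now stand para to each other on the benzene ring.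

Counted from the minimum at the reactant end of the path, the energies are electronic, at B3LYP-D3(BJ)/def2-SVP in the gas phase; how far a bond has come is measured by the share made of its change in Wiberg bond order from end to end of the path. This step's barrier is 13.6 kcal/mol and its reaction energy -53.4 kcal/mol. The saddle point has C3-C9 at 1.75 Å (bond order 0.64) and C4-O1 at 1.91 Å (bond order 0.46). On the mean the two breaking bonds have come 38% of their way at the saddle point; the 372 steps of its class computed alike show a median of 39%, eight of ten between 36% and 41%: this step lies inside that span. Up to a reaction energy of -53.4 kcal/mol, their median, these steps make up the more downhill half, with saddle points at a median of 39%; the other half at 39%: within a point of each other: in this class the two halves do not part; this step is of the more downhill half. From class to class: of the 167 classes computed alike, the third whose median reaction energies are the most downhill (-107.9 kcal/mol to -35.0 kcal/mol) has its classes' saddle points at a median of 26%, the middle third 39%, the third at the uphill end (-7.8 kcal/mol to +38.4 kcal/mol) 51%; this step's class, at -53.4 kcal/mol, is of the first third; for related steps textbooks know this direction, the more downhill the earlier the saddle point, as the Hammond postulate. Over the steps of this step's class the bond in C3-C9's place is the further along at the saddle point in 0 of every 100, the one in C4-O1's place in 83; in 17 the two are level or no call can be made; in this step C4-O1 is the further along. Within 3 points of the median of this step's class: there lie eight of ten or more of its steps, and so much a next step of the class has to allow for.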